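I start with the bonds in `[CH:9]#[N+:6][CH2-:5].C[C:4](C1CCCC1)=[CH2:8]>>C[C@:4]1(C2CCCC2)[CH2:5][N:6]=[CH:9][CH2:8]1`. C9-C8 has to form. C5-C4 has to form. C8-C4 drops to a single bond, and C9-N6 drops to a double bond. That is my list, and I commit to it. The step drawn here, read from left to right, is a 1,3-dipolar cycloaddition of a nitrile ylide to an alkene.

Now the left partner, `[CH:9]#[N+:6][CH2-:5]`. I see three heavy atoms in a row: C9, N6, C5. C9 is joined to N6 by a triple bond and bears one hydrogen. N6 carries the formal positive charge. C5 is a methylene end with the formal negative charge. So the two ends of this chain are C9 and C5.

Now the right partner, `C[C:4](C1CCCC1)=[CH2:8]`. C4 and C8 share the double bond. C8 is a methylene end. C4 bears a methyl group and a cyclopentyl ring. So C8 has to meet C9, and C4 has to meet C5.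

Now the product, `C[C@:4]1(C2CCCC2)[CH2:5][N:6]=[CH:9][CH2:8]1`. I walk round the new ring: C4, C5, N6, C9, C8, and back to C4. That new ring has five atoms. C4 now holds the methyl group, the cyclopentyl ring, C5 and C8.

That settles the drawing. What remains is the path, and for that I need two conventions. The level is B3LYP-D3(BJ)/def2-SVP in the gas phase, the energies are given in electronic energy and a barrier is counted from the complex of the two partners, unless something else is named. By bond order is meant the Wiberg bond order in the IAO basis, by charge the IAO charge.

I fix my eye on the pairs C9-C8 and C5-C4. 25% of the way along the stretch of the path in which the bonds change, the electronic energy at B3LYP-D3(BJ)/def2-SVP in the gas phase lies 10.5 kcal/mol above the complex of the two partners; C9-C8 measures 2.50 Å (bond order 0.17), C5-C4 measures 2.56 Å (0.15).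

Where does the transition state lie? 33% of the stretch of the path in which the bonds change lies before the transition state. I want its height next. The calculation gives an 11.3 kcal/mol barrier at B3LYP-D3(BJ)/def2-SVP in the gas phase, in electronic energy, above the complex of the two partners. Beside it stands a 13.4 kcal/mol barrier at ωB97M-V/def2-TZVP//B3LYP-D3(BJ)/def2-SVP in the gas phase, in electronic energy, above the complex of the two partners.

How far have C9-C8 and C5-C4 come at that saddle point? Early or late is judged here by the bond orders: on average the two forming bonds have come 25% of their way at the transition state (early under 40%, late over 60%), which makes it early; the place on the way, in per cent of the stretch, is a second measure.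

Now the order of events. Do C5-C4 and C9-C8 change together, or one after the other? Along the path C5-C4 and C9-C8 change together. The path has a single stage.

I go on along the path and read C9-C8 and C5-C4 once more. 52% of the way along the stretch of the path in which the bonds change, the electronic energy at B3LYP-D3(BJ)/def2-SVP in the gas phase lies 5.6 kcal/mol above the complex of the two partners; C9-C8 measures 2.20 Å (bond order 0.52), C5-C4 measures 2.26 Å (0.50). From the point at 52% of that stretch the energy has 70.3 kcal/mol yet to fall to the minimum at the product end of the path. The step has a reaction energy of -64.7 kcal/mol at B3LYP-D3(BJ)/def2-SVP in the gas phase, in electronic energy, between the minima at the two ends of the path. B3LYP-D3(BJ)/def2-SVP puts this step's reaction energy too high: on the same geometries ωB97M-V/def2-TZVP gives -72.2 kcal/mol.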